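`Fc1cc(F)cc([C@@H:9]2[CH:8]=[C:2](C(F)(F)F)[O:6]2)c1>>Fc1cc(F)cc(/[CH:9]=[CH:8]/[C:2](C(F)(F)F)=[O:6])c1`

`FC(F)(F)[C:2]1=[CH:8][C@@H:9](C2CC2)[O:6]1>>FC(F)(F)[C:2](/[CH:8]=[CH:9]/C1CC1)=[O:6]`

The two reactions drawn here belong to one class: read from left to right, each is a four-electron ring opening of a 2H-oxete.

The one difference between the two reactants is the group on C9: the 3,5-difluorophenyl member carries a 3,5-difluorophenyl ring there, and the cyclopropyl member carries a cyclopropyl ring. The rest of the drawing is shared. Each reactant is a four-membered ring of three carbons and one oxygen. Going round it, C2 bears a trifluoromethyl group and is double-bonded to C8, C8 bears one hydrogen and is joined to C9, C9 bears one hydrogen and the varied group, and O6 links C9 back to C2.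

The ring opens at O6-C9, which breaks. No bond forms between atoms that were apart. O6-C2 rises to a double bond, C8-C9 rises to a double bond, and C2-C8 drops to a single bond. The varied group sits directly on an atom that loses a bond: C9 parts with its oxygen and keeps the group. The two fluorines of the 3,5-difluorophenyl member stand on the aryl ring, away from the reacting atoms. The aryl ring and the cyclopropyl ring both stay intact. Each product is an open-chain trifluoromethyl ketone: O6 is the carbonyl oxygen on C2, the trifluoromethyl group stays on that same carbon, and C8-C9 is a trans double bond with the varied group on C9.

The kind of energy and the medium stay the same throughout: electronic energy, in the gas phase; each structure is the one optimised at B3LYP-D3(BJ)/def2-SVP, whatever the level of its energy; no lower barrier is named where the two lie within 1.0 kcal/mol; both members' barriers are counted from the reactant at its lowest located minimum.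

The 3,5-difluorophenyl member's barrier stands at 16.8 kcal/mol and the cyclopropyl member's at 17.9 kcal/mol at B3LYP/def2-SVP: the two lie 1.1 kcal/mol apart, and the 3,5-difluorophenyl member has the lower barrier.

For the 3,5-difluorophenyl member the barrier at B3LYP-D3(BJ)/def2-SVP is 16.7 kcal/mol, for the cyclopropyl member it is 17.5 kcal/mol: 0.8 kcal/mol apart, and so too close to call.

The change from B3LYP/def2-SVP to B3LYP-D3(BJ)/def2-SVP moves the 3,5-difluorophenyl member's barrier by -0.1 kcal/mol and the cyclopropyl member's by -0.4 kcal/mol; with its sign, as the cyclopropyl member's barrier less the 3,5-difluorophenyl member's, the gap reads +1.1 kcal/mol and then +0.8 kcal/mol: a move of 0.3 kcal/mol.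

With 368 pairs of 264 reactions of this class counted, barriers move by 0.5 kcal/mol in the median, gaps by 0.2 kcal/mol, each taken without its sign; in eight of ten pairs the gap moves by 0.4 kcal/mol at most; counted over the 294 pairs whose gap is called at B3LYP/def2-SVP: the same order at B3LYP-D3(BJ)/def2-SVP in 290, the other order in none, too close to call in 4; this pair is one of those counted.

Should a further pair of this class come up, the gap at B3LYP-D3(BJ)/def2-SVP is estimated as the gap at B3LYP/def2-SVP, plus or minus 0.4 kcal/mol in eight cases of ten; a single barrier is another matter: its median move, 0.5 kcal/mol, is at least twice the gap's, 0.2 kcal/mol; none of these numbers says how accurate either level is.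

This pair's own move of the gap, 0.3 kcal/mol, lies within the 0.4 kcal/mol of eight in ten; the order of the two is called at B3LYP/def2-SVP and too close to call at B3LYP-D3(BJ)/def2-SVP.

How often such an estimate holds was counted on some computed cases of the class; for further cases it may hold less often.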